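Which bonds have to be made and broken in `F[C:7]F.C[SiH3:2]>>C[SiH2:2][CH:7](F)F`, and what is each molecule on the two sides?

C7-Si2 and C7-H2 have to be made, and Si2-H2 has to be broken. The step drawn here, read from left to right, is an insertion of a singlet carbene into the Si-H bond of a hydrosilane. The left side holds two molecules. One is difluorocarbene, `F[C:7]F`, with two fluorine atoms on its carbon, C7, which carries no hydrogen as drawn. The other is methylsilane, `C[SiH3:2]`: a methyl group stands on its silicon, Si2, and H2 is one of the three hydrogens there. The right side holds one molecule, `C[SiH2:2][CH:7](F)F`, a silane with a difluoromethyl group on silicon. In it C7 has four bonds as drawn, where the carbene has two, and both new bonds start from that carbon. Si2 has four bonds on both sides: C7 is bonded to it in the place of the former H2.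

For both reaction energies the reactant side's energy is taken off the product side's: a difference between the separate, relaxed molecules of the two sides; throughout this class two molecules become one; the level is B3LYP-D3(BJ)/def2-SVP in the gas phase, for geometries and harmonic frequencies too. The correction of this step is +5.1 kcal/mol: its reaction energy is -60.0 kcal/mol in electronic energy and -54.9 kcal/mol with zero-point energy. The correction is a change in zero-point energy, the energy that every vibration keeps even at absolute zero: one molecule made from two has more vibrations than the two had together. Taking every class together, over 22,029 computed steps in which two molecules become one, none larger than 28 non-hydrogen atoms, the correction has a median of +4.5 kcal/mol, and four in five lie between +3.4 kcal/mol and +5.6 kcal/mol; where no class is known, add 4.5 kcal/mol to the electronic reaction energy and keep a margin of 1.1 kcal/mol. That margin comes from the classes counted, most of them cycloadditions, and holds less often outside them. The 39 steps counted for this class have their median correction at +5.0 kcal/mol, and four in five of the corrections lie between +4.4 kcal/mol and +5.6 kcal/mol; this step lies inside that range. The reaction energy with zero-point energy of a further step of this class is estimated by its electronic reaction energy plus 5.0 kcal/mol, the margin being 0.6 kcal/mol (how far that range reaches from its median); both margins are on the correction between the two kinds of energy, neither on the level's own error. On this step the coarser rule gives -55.5 kcal/mol against -54.9 kcal/mol computed: 0.6 kcal/mol apart, inside the coarser rule's margin of 1.1 kcal/mol. The class's rule yields -60.0 kcal/mol plus 5.0 kcal/mol, that is -55.0 kcal/mol, and leaves 0.1 kcal/mol to the computed -54.9 kcal/mol: inside the class's margin of 0.6 kcal/mol; of the two the class's rule lands nearer.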